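The forecaster saw two drawn molecules, the list of bonds that change, and the product. It saw no length, no energy and no bond order from any calculation. The reaction as drawn is `C=CC[N+:3](=[CH2:9])[O-:2].C1[CH:4]=[CH:1]1>>C=CC[N:3]1[CH2:9][C@@H:4]2C[C@@H:1]2[O:2]1`. Partner A is `C=CC[N+:3](=[CH2:9])[O-:2]`, which bears O2, N3 and C9, and partner B is `[CH:1]1=[CH:4]C1`, which bears C1 and C4. C9-C4 forms and O2-C1 forms, and the product `C=CCN1C[C@@H]2C[C@@H]2O1` carries a new ring of five atoms fused to the three-membered ring.

What kind of event did the forecaster picture? It reasoned that both new bonds would be made through one transition state, a cycloaddition of the three-atom unit across the ring double bond. The forecaster judged that the allyl group on nitrogen would change the electronic character of its molecule only slightly.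

Where on the path should the saddle point lie? The forecaster argued that the small ring would give up much stored energy as its two carbons pyramidalize, so that the addition should be strongly exothermic. From that it expected an early transition state with long forming bonds.

Which of the two contacts should be the shorter? The forecaster reasoned that a symmetric ring alkene and an unsubstituted carbon end should let the two bonds develop almost evenly. It thought that the carbon-carbon contact would be somewhat more advanced, and it expected that contact to be a little shorter than the carbon-oxygen one.

How high should the barrier be? The forecaster expected a small electronic barrier, and it reasoned that the cost in entropy of joining two molecules would supply the larger part of the free energy barrier.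

Now to the calculated geometry, beginning with the carbon-carbon contact. The optimised saddle point, whose reacting atoms form a ring of five atoms in the exo shape, has C9-C4 at 2.32 Å at the transition state. The forecast of 2.22 Å for C9-C4 was 0.10 Å too short, which counts as a hit. For reference, the finished bond is C9-C4 at 1.53 Å at the product end of the path.

The carbon-oxygen contact comes next. In the same structure the calculation finds O2-C1 at 2.23 Å at the transition state. On this distance, the forecast of 2.30 Å for O2-C1 was 0.07 Å too long, which counts as a hit. The guess that the carbon-carbon contact would be the shorter of the two, however, did not hold. The finished bond is O2-C1 at 1.41 Å at the product end of the path.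

How far have the bonds come at this point? A convention is needed for that question: the charges are IAO charges and the bond orders are of Wiberg's kind, in the IAO basis, at B3LYP-D3(BJ)/def2-SVP. By this measure C9-C4 has covered 26% of the way to its product bond order at the transition state, and O2-C1 has covered 24% of the way to its product bond order. The bonds inside the two molecules can be read at the same point: C9-N3 with a bond order of 1.45, C4-C1 with a bond order of 1.63 and N3-O2 with a bond order of 1.26. The path has a single stage. As for the place of the saddle point on the path, the blind forecast that the transition state would be early holds: the transition state is early.

What does it cost to reach this structure? For the energies, the level is M06-2X/def2-TZVP//B3LYP-D3(BJ)/def2-SVP in the gas phase and the energies are given in free energy (harmonic, 1 M), unless something else is named; a barrier is counted from the separated molecules. Splitting the electronic energy at the saddle point gives an electronic distortion energy of partner A of 7.2 kcal/mol at B3LYP-D3(BJ)/def2-SVP in the gas phase and an electronic distortion energy of partner B of 5.0 kcal/mol at B3LYP-D3(BJ)/def2-SVP in the gas phase. Set against these is an electronic interaction energy of -12.2 kcal/mol between the two distorted partners at the transition state at B3LYP-D3(BJ)/def2-SVP in the gas phase. The electronic climb comes out as a 0.1 kcal/mol barrier in electronic energy above the separated molecules at B3LYP-D3(BJ)/def2-SVP in the gas phase.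

What lies at the far end? The computed balance of the addition is a reaction energy in free energy (harmonic, 1 M) between the separate, relaxed molecules of the two sides at M06-2X/def2-TZVP//B3LYP-D3(BJ)/def2-SVP in the gas phase that comes to -42.0 kcal/mol.

Finally the free energy barrier itself. With another functional on the same structures the climb is an 11.4 kcal/mol barrier in free energy (harmonic, 1 M) above the separated molecules at B3LYP-D3(BJ)/def2-SVP in the gas phase. At the level chosen for the energies of this account, the two molecules face a 16.5 kcal/mol barrier in free energy (harmonic, 1 M) above the separated molecules at M06-2X/def2-TZVP//B3LYP-D3(BJ)/def2-SVP in the gas phase. The blind forecast of 15.0 kcal/mol for the barrier in free energy (harmonic, 1 M) above the separated molecules at M06-2X/def2-TZVP//B3LYP-D3(BJ)/def2-SVP in the gas phase was 1.5 kcal/mol too low, which counts as a hit.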